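In `N#Cc1ccc(/[CH:2]=[CH:7]\[CH2:9][N:3]=[N+:8]=[N-:5])cc1>>N#Cc1ccc([C@H:2]([CH:7]=[CH2:9])[N:5]=[N+:8]=[N-:3])cc1`, C2 is an alkene carbon bearing one hydrogen and a para-cyanophenyl ring, C7 is its double-bond partner with one hydrogen, and C9 is a methylene carbon next to C7 that carries the azide group through N3. The step drawn here, read from left to right, is a [3,3]-sigmatropic shift of an allylic azide (Winstein rearrangement). The azide chain runs from N3 through the middle nitrogen N8, which bears the positive formal charge, to the terminal N5, which bears the negative one. The double bond C7-C2 is drawn with the aryl ring and C9 on the same side. The terminal nitrogen N5 attacks C2, and the new bond N5-C2 forms as N3-C9 breaks. C7-C2 drops to a single bond, and C9-C7 rises to a double bond. In the product, C2 is a stereocentre bearing hydrogen, the aryl ring, the azide group through N5 and a vinyl group that ends in the methylene C9, and N3 is now the terminal nitrogen with the negative formal charge. Electronic energies in the gas phase, barriers from the reactant at its lowest located minimum; both levels on geometries from B3LYP-D3(BJ)/def2-SVP. Between B3LYP-D3(BJ)/def2-SVP and ωB97M-V/def2-TZVP this step's barrier moves by +1.8 kcal/mol: from 26.9 kcal/mol to 28.7 kcal/mol. The class's own record, 71 steps computed alike: a median move of +2.5 kcal/mol, eight of ten from +2.1 kcal/mol to +3.3 kcal/mol: this step lies under the lower end of that span. Take the barrier at B3LYP-D3(BJ)/def2-SVP of a next step computed alike and add the median of its class; the barrier at ωB97M-V/def2-TZVP should lie within 0.8 kcal/mol of that: in the class itself that held for eight of ten or more of the steps. Taken as it is, this step's barrier at B3LYP-D3(BJ)/def2-SVP misses the one at ωB97M-V/def2-TZVP by 1.8 kcal/mol; once the median is added the distance is 0.7 kcal/mol (the sum: 29.4 kcal/mol): within the allowance; that allowance is the span's longer side from the median: a step can lie beyond the end nearer the median and within the allowance. The 71 steps counted do not include this step.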